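Let us put the step on the board: `C/[CH:7]=[CH:2]/[CH:8]=[CH2:5].CCOC[CH:6]=[O:4]>>CCOC[C@@H:6]1[CH2:5][CH:8]=[CH:2][C@@H:7](C)[O:4]1`.

We have two new bonds to make: C5-C6 forms between the methylene end of the diene and the carbonyl carbon, and C7-O4 forms between the carbon bearing the methyl group and the carbonyl oxygen. Along the way, C5-C8, C2-C7 and C6-O4 each drops to a single bond, and C8-C2 rises to a double bond. Follow the atoms around and a ring of six closes in the product: O4, C6, C5, C8, C2 and C7. The ethoxymethyl group stays on C6, and the methyl group stays on C7.

The step drawn here, read from left to right, is a hetero-Diels-Alder reaction of a diene with a heterodienophile.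

We optimise the saddle point and the minima on both sides at B3LYP-D3(BJ)/def2-SVP in the gas phase. At the saddle point the reacting atoms form a ring of six atoms, and the shape is exo. Now our questions. How high is this saddle point at the level that located it? And what do other levels give on those very structures?

Before we write any energy on the board, unless the sentence names something else, read every energy as electronic energy at B3LYP-D3(BJ)/def2-SVP in the gas phase and every barrier as measured from the separated molecules. At the geometry's own level, the calculation reports a barrier of 15.7 kcal/mol in electronic energy above the separated molecules at B3LYP-D3(BJ)/def2-SVP in the gas phase. Take the same functional with the dispersion term removed, and we find a barrier of 24.7 kcal/mol in electronic energy above the separated molecules at B3LYP/def2-SVP//B3LYP-D3(BJ)/def2-SVP in the gas phase. Next, with the dispersion term back and another basis set, comes a barrier of 21.1 kcal/mol in electronic energy above the separated molecules at B3LYP-D3(BJ)/def2-TZVP//B3LYP-D3(BJ)/def2-SVP in the gas phase. Then we change both the functional and the basis set, and we write down a barrier of 22.5 kcal/mol in electronic energy above the separated molecules at ωB97X-D/6-311+G(d,p)//B3LYP-D3(BJ)/def2-SVP in the gas phase.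

Now the two ends of the step. For the geometry's own level, we note a reaction energy that comes to -28.1 kcal/mol in electronic energy between the separate, relaxed molecules of the two sides at B3LYP-D3(BJ)/def2-SVP in the gas phase. In the next column stands a reaction energy that comes to -20.2 kcal/mol in electronic energy between the separate, relaxed molecules of the two sides at B3LYP/def2-SVP//B3LYP-D3(BJ)/def2-SVP in the gas phase. Beside it we put a reaction energy that comes to -19.4 kcal/mol in electronic energy between the separate, relaxed molecules of the two sides at B3LYP-D3(BJ)/def2-TZVP//B3LYP-D3(BJ)/def2-SVP in the gas phase. The remaining column holds a reaction energy that comes to -26.6 kcal/mol in electronic energy between the separate, relaxed molecules of the two sides at ωB97X-D/6-311+G(d,p)//B3LYP-D3(BJ)/def2-SVP in the gas phase.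

Let us return to the barriers and set each one against the geometry's own level, in the same order. We begin with the dispersion term: at B3LYP-D3(BJ)/def2-SVP, in electronic energy, the D3(BJ) dispersion term lowers the barrier, counted from the separated molecules, by 9.0 kcal/mol. Turning to the basis set, in electronic energy in the gas phase, the change from B3LYP-D3(BJ)/def2-SVP to B3LYP-D3(BJ)/def2-TZVP//B3LYP-D3(BJ)/def2-SVP raises the barrier, counted from the separated molecules, by 5.4 kcal/mol. And for the remaining column on our board, in electronic energy in the gas phase, the change from B3LYP-D3(BJ)/def2-SVP to ωB97X-D/6-311+G(d,p)//B3LYP-D3(BJ)/def2-SVP raises the barrier, counted from the separated molecules, by 6.8 kcal/mol.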